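`Cl[C:2]1=[CH:5]C[CH:7]=[CH:8]1.[CH2:6]=[CH2:9]`

Student: If I quote a barrier for ethene adding to this chlorinated cyclopentadiene, how does the number depend on the level named beside it?

Tutor: Begin with the bonds. C5-C6 forms and C7-C9 forms; these two new bonds tie the ethene `[CH2:6]=[CH2:9]` to the two ends of the diene unit in `Cl[C:2]1=[CH:5]C[CH:7]=[CH:8]1`. Inside that unit C5-C2 drops to a single bond and C8-C7 drops to a single bond, while C2-C8 rises to a double bond. In the ethene, C6-C9 drops to a single bond. You can follow all of it in the labelled equation `Cl[C:2]1=[CH:5]C[CH:7]=[CH:8]1.[CH2:6]=[CH2:9]>>Cl[C:2]1=[CH:8][C@@H:7]2C[C@H:5]1[CH2:6][CH2:9]2`. The chlorine stays on C2 throughout, and the unlabelled methylene group of the five-membered ring becomes the one-carbon bridge of the bicyclic product `Cl[C:2]1=[CH:8][C@H:7]2[CH2:9][CH2:6][C@@H:5]1C2`. At the saddle point the reacting atoms C2, C5, C6, C9, C7 and C8 form a ring of six atoms.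

The saddle point and the minima on both sides were optimised at B3LYP-D3(BJ)/def2-SVP; every other level enters as a single point on those structures. Before any energy, the convention: barriers are counted from the separated molecules; unless something else is named they are given in electronic energy, in the gas phase, at B3LYP-D3(BJ)/def2-SVP.

What is open, then? What does the dispersion term do to the climb at the geometry's own level? What does the change of basis set do with the same functional kept? And what do the two other levels on that basis set do?

Take the dispersion term to start with: at B3LYP-D3(BJ)/def2-SVP, in electronic energy, the D3(BJ) dispersion term lowers the barrier, counted from the separated molecules, by 7.6 kcal/mol. Now keep the functional and change the basis set: in electronic energy in the gas phase, the change from B3LYP-D3(BJ)/def2-SVP to B3LYP-D3(BJ)/def2-TZVP//B3LYP-D3(BJ)/def2-SVP raises the barrier, counted from the separated molecules, by 3.4 kcal/mol. Next in line is the second functional: in electronic energy in the gas phase, the change from B3LYP-D3(BJ)/def2-SVP to M06-2X/def2-TZVP//B3LYP-D3(BJ)/def2-SVP raises the barrier, counted from the separated molecules, by 4.4 kcal/mol. For the third one, in electronic energy in the gas phase, the change from B3LYP-D3(BJ)/def2-SVP to ωB97M-V/def2-TZVP//B3LYP-D3(BJ)/def2-SVP raises the barrier, counted from the separated molecules, by 5.2 kcal/mol.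

Those are the shifts; which numbers stand behind them? Here are the barriers side by side: keeping the structures of the saddle point and of the minima on both sides as B3LYP-D3(BJ)/def2-SVP gave them, the barrier in electronic energy above the separated molecules in the gas phase is 12.4 kcal/mol at B3LYP-D3(BJ)/def2-SVP, 20.0 kcal/mol at B3LYP/def2-SVP, 15.8 kcal/mol at B3LYP-D3(BJ)/def2-TZVP, 16.8 kcal/mol at M06-2X/def2-TZVP and 17.6 kcal/mol at ωB97M-V/def2-TZVP.

You also asked what the step gives back, so the reaction energies come in a paragraph of their own, in the same order of levels. At the geometry's own level the calculation finds a reaction energy of -31.0 kcal/mol in electronic energy between the separate, relaxed molecules of the two sides at B3LYP-D3(BJ)/def2-SVP in the gas phase. With the dispersion term left out there is a reaction energy of -24.5 kcal/mol in electronic energy between the separate, relaxed molecules of the two sides at B3LYP/def2-SVP//B3LYP-D3(BJ)/def2-SVP in the gas phase. The changed basis set gives a reaction energy of -24.1 kcal/mol in electronic energy between the separate, relaxed molecules of the two sides at B3LYP-D3(BJ)/def2-TZVP//B3LYP-D3(BJ)/def2-SVP in the gas phase. The second functional yields a reaction energy of -30.1 kcal/mol in electronic energy between the separate, relaxed molecules of the two sides at M06-2X/def2-TZVP//B3LYP-D3(BJ)/def2-SVP in the gas phase. The third one comes out with a reaction energy of -32.1 kcal/mol in electronic energy between the separate, relaxed molecules of the two sides at ωB97M-V/def2-TZVP//B3LYP-D3(BJ)/def2-SVP in the gas phase.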